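As drawn, `[N-:9]=[N+:1]=[O:8].CCCC[C:7]#[CH:2]>>CCCC[c:7]1[n:9][n:1][o:8][cH:2]1` has a butyl chain on the alkyne carbon C7 and a hydrogen on the alkyne carbon C2, while the two ends of the other molecule are O8 and N9. As drawn, from left to right, this step is a 1,3-dipolar cycloaddition of nitrous oxide to an alkyne. The left side holds nitrous oxide, `[N-:9]=[N+:1]=[O:8]`, a chain of three atoms with a formal negative charge on N9 and a formal positive charge on the central N1, and the terminal alkyne `CCCC[C:7]#[CH:2]`. The right side holds one molecule, `CCCC[c:7]1[n:9][n:1][o:8][cH:2]1`, a ring of five atoms drawn without formal charges. Two bonds are new: O8-C2 forms at the carbon bearing the hydrogen, and N9-C7 forms at the carbon bearing the butyl chain. No bond between labelled atoms is gone. The triple bond C2-C7 of the left side is a ring bond on the right. O8-N1 and N1-N9, each drawn double on the left, are ring bonds on the right as well. In this class two molecules become one; geometries, harmonic frequencies and energies are all computed at B3LYP-D3(BJ)/def2-SVP in the gas phase; the two reaction energies told here are taken between the separate, relaxed molecules of the two sides, as the product side's energy less the reactant side's; 298.15 K, every species an ideal gas at 1 atm; the entropy term means minus the temperature times the entropy of the product side less that of the reactant side, so lost entropy shows as a plus. This step's reaction energy: -44.5 kcal/mol in electronic energy, -29.9 kcal/mol in free energy; the correction is +14.6 kcal/mol. By itself the entropy term is +12.2 kcal/mol: of two molecules' translation and rotation only one molecule's is left in the product; the rest of the correction, +2.4 kcal/mol, is zero-point energy and thermal enthalpy. Taking every class together, over 30,148 computed steps in which two molecules become one, none larger than 28 non-hydrogen atoms, the middle one of the corrections is +18.1 kcal/mol; four in five stay between +16.0 kcal/mol and +19.8 kcal/mol; for a step whose class is not counted, that gives the rule by the count of molecules: electronic reaction energy plus 18.1 kcal/mol, margin 2.1 kcal/mol. The margin is too narrow for some kinds of joining, though, whose correction is only about 15 kcal/mol. In this class by itself 119 steps are counted: a median correction of +15.0 kcal/mol, with four in five from +14.5 kcal/mol to +16.3 kcal/mol; this step's own correction lies inside that range. For a further step of the class: add 15.0 kcal/mol to its electronic reaction energy to obtain the one in free energy; margin 1.3 kcal/mol, that range's farthest reach from its median, which covers at least four in five of the counted steps; such a margin covers the correction alone and says nothing of how accurate either reaction energy is. This step by the count of molecules: -26.4 kcal/mol, against -29.9 kcal/mol from the calculation, a gap of 3.5 kcal/mol, outside the count's margin of 2.1 kcal/mol. With the class known, -44.5 kcal/mol plus 15.0 kcal/mol comes to -29.5 kcal/mol, which leaves 0.4 kcal/mol to the computed -29.9 kcal/mol, inside the class's margin of 1.3 kcal/mol; the nearer estimate is the class's.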